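A forecaster was given the structures of the two molecules, the bonds that change, the level and the medium, and it was given no number from the calculation. It could read connectivity and substitution off the drawing, and it could see no barrier, no length at the saddle point and no bond order.

The reaction as drawn is `CC[N:3]=[N+:1]=[N-:7].Fc1cccc([C:5]#[CH:6])c1>>CC[n:3]1[n:1][n:7][cH:6][c:5]1-c1cccc(F)c1`. As drawn, from left to right, this step is a 1,3-dipolar cycloaddition of an azide to an alkyne. Partner A is `CC[N:3]=[N+:1]=[N-:7]`, which bears N1, N3 and N7, and partner B is `[CH:6]#[C:5]c1cccc(F)c1`, which bears C5 and C6.

On the drawn structures, N3 carries the ethyl group, N1 stands in the middle of the nitrogen chain and N7 stands at its end. C5 carries the aryl ring, and C6 is the terminal carbon with its hydrogen. The ring bears its fluorine meta to C5. N3-C5 forms and N7-C6 forms in the same step, and a five-membered ring closes in the product. The drawing leaves open how high the barrier lies, how long the two new bonds are at the saddle point, and where on the path that point falls.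

The forecaster reasoned that the aryl ring and the meta fluorine would activate partner B only weakly. It reasoned that the frontier-orbital gap would stay little narrowed, and that the ethyl group on N3 would raise the orbitals of partner A only slightly. Placing the aryl-bearing C5 next to the substituted N3 should cost a little extra. The forecaster inferred a figure for the barrier from these points.

The forecaster reasoned that N7-C6 would be the shorter bond at the saddle point, because it should be less hindered and should use N7, which the forecaster mistook for the more nucleophilic end of partner A; in an azide that end is the substituted nitrogen, here N3. N3-C5 should stay the longer one, because it should be hindered and should use the substituted nitrogen, taken on the same mistaken premise to be less reactive. The forecaster concluded that the transition state would be early, because both distances should stay well beyond final bond lengths and the reaction should be fairly exothermic.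

The calculation can now be set beside these estimates. Here the level is ωB97M-V/def2-TZVP//B3LYP-D3(BJ)/def2-SVP in the gas phase, energies are told in electronic energy and a barrier is measured from the separated molecules, save where something else is named. The search ends at a saddle point with a single imaginary frequency of 446i cm-1, and the path has a single stage.

The height of the barrier comes next. Keeping the structures of the saddle point and of the minima on both sides as B3LYP-D3(BJ)/def2-SVP gave them, the barrier in electronic energy above the separated molecules in the gas phase is 12.5 kcal/mol at B3LYP-D3(BJ)/def2-SVP, 18.9 kcal/mol at B3LYP/6-31G(d), 16.4 kcal/mol at B3LYP-D3(BJ)/def2-TZVP, 17.8 kcal/mol at M06-2X/6-311+G(d,p) and 18.0 kcal/mol at ωB97M-V/def2-TZVP. The blind forecast of 24.0 kcal/mol for the barrier in electronic energy above the separated molecules at ωB97M-V/def2-TZVP//B3LYP-D3(BJ)/def2-SVP in the gas phase was 6.0 kcal/mol too high.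

The saddle-point geometry can also be taken apart into its two molecules. The electronic distortion energy of partner B at B3LYP-D3(BJ)/def2-SVP in the gas phase, 8.5 kcal/mol, is smaller than that of partner A, 18.7 kcal/mol. The same analysis yields an electronic interaction energy of -14.6 kcal/mol between the two distorted partners at the transition state at B3LYP-D3(BJ)/def2-SVP in the gas phase. For the frontier orbitals of the pair, the gap from the HOMO of partner A to the LUMO of partner B at B3LYP-D3(BJ)/def2-SVP, 5.6 eV, is smaller than the gap from the HOMO of partner B to the LUMO of partner A at B3LYP-D3(BJ)/def2-SVP, 6.0 eV.

Turning to the forming bonds, the optimised structure has N3-C5 at 2.23 Å at the transition state, against N3-C5 at 1.37 Å at the product end of the path. The blind forecast of 2.35 Å for N3-C5 at the transition state was 0.12 Å too long, which counts as a hit. The other forming bond stands as N7-C6 at 2.13 Å, against N7-C6 at 1.36 Å at the product end of the path. The blind forecast of 2.15 Å for N7-C6 at the transition state was 0.02 Å too long, which counts as a hit.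

The position of the saddle point on the path needs a measure beyond distance. By bond order is meant the Wiberg bond order in the IAO basis, by charge the IAO charge, at B3LYP-D3(BJ)/def2-SVP. In those terms the saddle point carries a bond order of 0.25 for N3-C5 at the transition state and a bond order of 0.33 for N7-C6. Inside the two partners the calculation has a bond order of 1.47 for N3-N1, a bond order of 2.11 for N1-N7 and a bond order of 2.49 for C5-C6. Measured along the path, N3-C5 has made 20% of its change in bond order, and N7-C6 has made 24% of its change in bond order. On average the two forming bonds stand at 22% of their change in bond order. The blind forecast that the transition state would be early holds: the saddle point is early.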